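`C[BH-:6](C)[N+:3](c1cccc(F)c1)=[CH2:7]`

Two methyl groups and the hydrogen H6 sit on the boron atom B6 in `C[BH-:6](C)[N+:3](c1cccc(F)c1)=[CH2:7]>>C[B:6](C)[N:3](c1cccc(F)c1)[CH3:7]`, and B6 is bonded to the nitrogen atom N3. Next to boron, N3 bears a phenyl ring with a fluorine atom in the meta position and hydrogen at both ortho positions, and it is doubly bonded to C7, a methylene carbon. The reactant is dimethylborane bound through its boron to the nitrogen of the imine of formaldehyde and meta-fluoroaniline. It is neutral overall, with a formal negative charge on B6 and a formal positive charge on N3. The atoms H6, B6, N3 and C7 make up a connected chain, with H6 and C7 at its two ends. In the reaction, H6 moves from one end of this chain to the other, within the one molecule: H6-C7 forms and B6-H6 breaks, and C7-N3 drops to a single bond. What is new in the product is a methyl group on N3, made from C7 and H6, and a boron atom B6 that has three substituents, no hydrogen and no formal charge, like N3.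

37 reactions that we have computed ourselves make up a card (the numbers of one class's reactions, counted together) of this reaction's class: each is, as drawn, a hydride shift from boron to carbon in the Lewis adduct of a borane and an imine; all of them start from the adduct of borane or dimethylborane and an imine of formaldehyde, and have their barrier counted from that adduct, not from the free reactants. The setting: electronic energy, ωB97M-V/def2-TZVP//B3LYP-D3(BJ)/def2-SVP, the gas phase; a barrier is measured from the minimum at the reactant end of the path. Eight of ten barriers of the card lie between 22.3 kcal/mol and 27.5 kcal/mol; the median is 25.5 kcal/mol. As an estimate for a member left out, the median of the others has a mean absolute error of 1.9 kcal/mol; for 68% of the members it lies within two kcal/mol. For this reaction the estimate, the median of the other members, is 25.6 kcal/mol. Computed, this reaction's barrier comes to 23.9 kcal/mol. Of the card's barriers eight in ten fill a range, and this one lies inside it. The estimate came out 1.7 kcal/mol too high, a miss about as large as the card's mean error of 1.9 kcal/mol. At the saddle point, eight of ten of the card's reactions show H6-C7 at 1.89 Å to 2.07 Å; estimate 1.96 Å, calculation 1.95 Å; eight of ten of the card's reactions show B6-H6 at 1.25 Å to 1.27 Å; estimate 1.26 Å, calculation 1.26 Å.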